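Read the groups off the drawing: `C/[C:1](N)=[N:5]\[C:6](C)=[C:7](/C)N>>C[C:1]1(N)[N:5]2[C:6]1(C)[C:7]2(C)N`. The steps classed with this one are steps that start from one molecule, taken from a public data set and computed anew; they share one pattern of bonds with it: a carbon-carbon bond forms, a carbon-nitrogen bond forms, a carbon-carbon double bond becomes a single bond and a carbon-nitrogen double bond becomes a single bond. In the steps of one class the same bonds change and the same ones share an atom; the members have at most 9 non-hydrogen atoms. What sits on the reacting atoms? C1 carries a methyl group and an amino group, and C7 carries the same two groups. C6 carries one methyl group, and N5 carries no group at all: its only neighbours are C1 and C6. You are looking at an open chain of four heavy atoms, running C1, N5, C6, C7. The double bond C1-N5 stands at one end of that chain, the double bond C6-C7 at the other, and a single bond joins N5 to C6 in the middle. Which bonds change? Two bonds form, and each links atoms that sit on either side of a chain atom: C6-C1 forms across N5, and C7-N5 forms across C6. C6-C7 drops to a single bond, and C1-N5 drops to a single bond. What is new in the product? It has two three-membered rings, one of C1, N5 and C6, the other of N5, C6 and C7, and both rings hold N5 and C6. N5 now bears three carbons, and C1, C6 and C7 each bear four single bonds. Both barriers count from the minimum at the reactant end of the path, at B3LYP-D3(BJ)/def2-SVP in the gas phase, with geometries and harmonic frequencies of that level; in this class one molecule passes through the saddle point. At absolute zero the vibrations still hold energy, the zero-point energy; its change up to the saddle point corrects the electronic barrier. This step has an electronic barrier of 65.7 kcal/mol; with zero-point energy it stands at 64.5 kcal/mol: a correction of -1.2 kcal/mol. Counted over 77 of the class's steps, the correction has a median of -1.9 kcal/mol; the middle four fifths reach from -2.8 kcal/mol to -0.5 kcal/mol; the step told here lies inside that range. The rule to carry over: electronic barrier less 1.9 kcal/mol gives the barrier with zero-point energy, within 1.4 kcal/mol for at least four in five counted steps. Applied here the rule yields 63.8 kcal/mol, the calculation 64.5 kcal/mol; that leaves 0.7 kcal/mol, which is inside the margin.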